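The groups at the reacting atoms can be read from the reaction as drawn: `O=c1o[cH:3][c:6](C(F)(F)F)[cH:1][cH:7]1.CC(=O)[C:9]#[CH:8]>>CC(=O)[C:9]1=[CH:8][C@H:3]2OC(=O)[C@@H:7]1[CH:1]=[C:6]2C(F)(F)F`. As drawn, from left to right, this step is a Diels-Alder reaction of a 2-pyrone with an alkyne. The pyrone is a six-membered ring of five carbons and one oxygen, a cyclic ester whose carbonyl carbon stands between the ring oxygen and C7. C3 carries one hydrogen and is bonded to the ring oxygen. C7 also carries one hydrogen and is bonded to the ring carbonyl carbon. C6, next to C3, bears the trifluoromethyl group, and C1, between C6 and C7, carries a hydrogen. In the Kekulé form of the ring, the double bonds lie at C6-C3 and C7-C1. The alkyne is terminal: C8 carries a hydrogen, and C9 carries an acetyl group, bonded through its carbonyl carbon. The labels fix how the two molecules pair. C7-C9 forms, joining the ring carbon next to the carbonyl carbon to the alkyne carbon with the acetyl group. C3-C8 forms, joining the ring carbon next to the ring oxygen to the alkyne carbon with the hydrogen. Within the former pyrone, C6-C3 and C7-C1 each drop to a single bond, and C1-C6 rises to a double bond. C9-C8 is a triple bond in the alkyne and a double bond in the product. The product is a bicycle with C3 and C7 as bridgeheads, each still bearing its hydrogen, linked by three two-atom bridges: the ester oxygen with its carbonyl carbon, the alkene unit C1-C6 with the trifluoromethyl group, and the alkene unit C9-C8 with the acetyl group. Electronic energies in the gas phase, barriers from the separated molecules; both levels on geometries from B3LYP-D3(BJ)/def2-SVP. -0.3 kcal/mol: by so much this step's barrier moves from M06-2X/def2-TZVP, 19.5 kcal/mol, to ωB97M-V/def2-TZVP, 19.2 kcal/mol. For that change the class's median is -0.5 kcal/mol over 163 steps computed alike; eight of ten lie between -1.0 kcal/mol and -0.1 kcal/mol; this step lies inside that span. Between M06-2X/def2-TZVP and ωB97M-V/def2-TZVP the class's median move is small, -0.5 kcal/mol: on a next step of this class computed alike it is the allowance that counts: 0.5 kcal/mol around the barrier at M06-2X/def2-TZVP with the median added, as in eight of ten or more of these steps. On this step itself 19.5 kcal/mol with the median added gives 19.0 kcal/mol, 0.2 kcal/mol from the 19.2 kcal/mol at ωB97M-V/def2-TZVP: within that allowance; with nothing added the two barriers lie 0.3 kcal/mol apart; this step is itself among the 163 steps counted.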